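`C=C/[CH:1]=[N+:7](/C)[O-:6].O=C/[CH:5]=[CH:3]/C(F)(F)F`

A student asks: what changes in this nitrone cycloaddition when the group on C1 is vinyl in place of ethyl?

Good question; let us begin with what the drawing shows. The vinyl reaction is drawn as `C=C/[CH:1]=[N+:7](/C)[O-:6].O=C/[CH:5]=[CH:3]/C(F)(F)F>>C=C[C@@H:1]1[N:7](C)[O:6][C@@H:5](C=O)[C@@H:3]1C(F)(F)F`. The dipole in it is `C=C/[CH:1]=[N+:7](/C)[O-:6]`: C1 carries the vinyl group and is double-bonded to N7, and N7 carries a methyl group and O6. The ethyl member starts from `CC/[CH:1]=[N+:7](/C)[O-:6]`, with an ethyl group on C1 and everything else unchanged. Both meet the same alkene, `O=C/[CH:5]=[CH:3]/C(F)(F)F`, where C5 bears the formyl group and C3 bears the trifluoromethyl group. Two bonds form, C1-C3 and O6-C5, and a ring of five atoms closes. In the same step C1-N7 drops to a single bond, and C3-C5 drops to a single bond too. The group that differs sits on C1 itself, an atom that takes on a new bond.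

What would one expect from the structures alone, with no calculation at hand? The forecaster reasoned that the formyl and trifluoromethyl groups would pull electron density out of the alkene, so that a group raising the orbital energy at the nitrone carbon should speed the reaction. It expected vinyl to do that better than ethyl, since vinyl would be conjugated with the nitrone. It also thought that vinyl could spread the charge building at C1 at the transition state. The forecaster judged that the conjugation given up at C1 would be only partly gone by then. It concluded that the vinyl member would have the lower barrier, and it named a size for the gap.

Unless the sentence names something else, read every energy as electronic energy at ωB97M-V/def2-TZVP on geometries from B3LYP-D3(BJ)/def2-SVP in the gas phase and every barrier as measured from the separated molecules. Each member's transition state is the endo one; the exo paths are not compared here. The blind forecast that the vinyl member would have the lower barrier does not hold: the barrier in electronic energy above the separated molecules at ωB97M-V/def2-TZVP//B3LYP-D3(BJ)/def2-SVP in the gas phase for the vinyl member, 9.7 kcal/mol, is higher than that for the ethyl member, 7.7 kcal/mol. Stated from one member to the other, the barrier in electronic energy above the separated molecules at ωB97M-V/def2-TZVP//B3LYP-D3(BJ)/def2-SVP in the gas phase of the vinyl member lies 2.0 kcal/mol above that of the ethyl member. For the size of that difference, the blind forecast of 1.5 kcal/mol for the gap by which the vinyl member would lie below the other, both barriers taken in electronic energy above the separated molecules at ωB97M-V/def2-TZVP//B3LYP-D3(BJ)/def2-SVP in the gas phase, came out 3.5 kcal/mol too large.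

With the barriers in hand, we turn to the transition states, one bond at a time. The bond orders are of Wiberg's kind, in the IAO basis, at B3LYP-D3(BJ)/def2-SVP. The group that differs stands on C1. The bond to ask about now is C1-C3. Here the two members are about the same in the C1-C3 distance and the mean share of their change in bond order that the two forming bonds have made, all at the transition state. The vinyl member has lengths of 2.05 Å for C1-C3 and 2.09 Å for O6-C5 at the transition state of the vinyl member, while the ethyl member has lengths of 2.06 Å for C1-C3 and 2.21 Å for O6-C5 at the transition state of the ethyl member.

The other forming bond is O6-C5, at the oxygen end of the dipole. O6-C5 at the transition state of the ethyl member, 2.21 Å, is longer than that bond at the transition state of the vinyl member, 2.09 Å. Within the ethyl member, C1-C3 is further along than O6-C5 at the transition state of the ethyl member. How evenly do the two forming bonds change? The synchronicity at the transition state of the vinyl member, 0.83, is larger than that at the transition state of the ethyl member, 0.75.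

The step ends in the ring products, `C=C[C@H]1[C@@H](C(F)(F)F)[C@H](C=O)ON1C` for vinyl and `CC[C@@H]1[C@H](C(F)(F)F)[C@@H](C=O)ON1C` for ethyl. The reaction energy in electronic energy between the separate, relaxed molecules of the two sides at ωB97M-V/def2-TZVP//B3LYP-D3(BJ)/def2-SVP in the gas phase for the ethyl member, -32.1 kcal/mol, is lower than that for the vinyl member, -27.6 kcal/mol. One more look at the two barriers: the barrier in electronic energy above the separated molecules at B3LYP-D3(BJ)/def2-SVP in the gas phase for the vinyl member, 3.5 kcal/mol, is higher than that for the ethyl member, -0.4 kcal/mol.

Does the lower barrier go with the longer or the shorter O6-C5 distance at the transition state?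

In this pair the lower barrier in electronic energy above the separated molecules at ωB97M-V/def2-TZVP//B3LYP-D3(BJ)/def2-SVP in the gas phase goes with the longer O6-C5 distance at the transition state.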